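`[CH2:4]=[CH:9]COc1cc(c(c(OC)[c:3]1)CCC(c1ccc(OC)cc1)=O)OC`

The bonds at issue in this case are C4-C3 and C4-C9, in the reaction `[CH2:4]=[CH:9]COc1cc(c(c(OC)[c:3]1)CCC(c1ccc(OC)cc1)=O)OC>>c1c(ccc(OC)c1)C(=O)CCc1c([c:3]2[CH2:4][CH:9]COc2cc1OC)OC`. C4-C3 forms, and C4-C9 turns into a single bond. Which groups stand on or beside these atoms? C3 is a ring carbon that carries the radical and no hydrogen. One of its ring neighbours bears the allyl ether oxygen, and the other bears a methoxy group. The same ring also bears a second methoxy group and a chain that carries a ketone and a methoxyphenyl group. C4 is the methylene end of the allyl group, and C9 is its inner carbon, bonded to the methylene next to the ether oxygen. In the product, C9 carries the unpaired electron. As drawn, the step is an attack of an aryl radical on an allyl group that makes a six-membered ring.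

The drawn structures give neither distances nor energies, and two questions stay open. How close do C4 and C3 stand at the transition state, and how far has C4-C9 stretched there? The optimised saddle point shows C4-C3 of length 2.30 Å in the transition structure and a C4-C9 distance of 1.35 Å in the transition structure. Set beside these, the allyl group carries C4-C9 of length 1.33 Å at the path's start. The new ring carries C4-C3 at 1.51 Å at the product end of the path and a C4-C9 distance of 1.48 Å at the product end.

What remains is the energy: how high is the climb, and what is the balance of the whole step? For the energies, counting starts at the path's first minimum, with gas-phase free energy (Grimme's treatment of low modes, 1 atm and 298 K). Both geometries and energies stem from a neural network potential, OrbMol v2. The calculation yields a barrier of 8.2 kcal/mol. For the balance of the step, the computed value is a -36.5 kcal/mol reaction energy, from one end of the path to the other. The barrier belongs to one starting conformer. The potential was fitted to ωB97M-V/def2-TZVPD.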